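The question is which bonds change in `CC[C:6]#[N+:7][N-:4]c1ccccc1.CC(=O)[C:1]#[CH:8]>>CC[c:6]1[n:7][n:4](-c2ccccc2)[cH:8][c:1]1C(C)=O`, and how the reaction runs along its path.

C6-C1 and N4-C8 have to be made, and no bond is drawn as breaking. C6 is the carbon of `CC[C:6]#[N+:7][N-:4]c1ccccc1` that bears the ethyl group, and C6-N7 is drawn as a triple bond. N7 carries the positive formal charge, and N4, which bears the phenyl group, carries the negative one. In the other partner, `[CH:8]#[C:1]C(C)=O`, C1 bears the acetyl group, C8 is the terminal carbon with its hydrogen, and C1-C8 is drawn as a triple bond. The product `CC[c:6]1[n:7][n:4](-c2ccccc2)[cH:8][c:1]1C(C)=O` holds a five-membered ring with two neighbouring nitrogens. That ring runs C6, N7, N4, C8, C1 and back to C6, so the ethyl group and the acetyl group stand on neighbouring ring carbons, and the phenyl group stands on a ring nitrogen. Each partner brings atoms to the new ring: C6, N7 and N4 from the one, C1 and C8 from the other. The hydrogen on C8 stays on C8, and the acetyl group stays on C1. C6-N7 and C1-C8 both end up as ring bonds.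

The step drawn here, read from left to right, is a 1,3-dipolar cycloaddition of a nitrile imine to an alkyne.

Now to the path. Unless something else is named, an energy here is an electronic energy at B3LYP-D3(BJ)/def2-SVP in the gas phase, and a barrier is counted from the complex of the two partners. The bond orders are of Wiberg's kind, in the IAO basis.

The atoms to look at are the four that must join, C6 with C1 and N4 with C8. 1% into the stretch of the path in which the bonds change, the electronic energy at B3LYP-D3(BJ)/def2-SVP in the gas phase stands at 6.2 kcal/mol above the complex of the two partners; C6-C1 is 2.72 Å long (bond order 0.05), N4-C8 is 2.50 Å long (0.10).

Where on this path does the transition state lie? The transition state lies at 25% of the stretch of the path in which the bonds change.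

How high is that transition state? The calculation gives a barrier in electronic energy above the complex of the two partners at B3LYP-D3(BJ)/def2-SVP in the gas phase that comes to 8.7 kcal/mol. Beside it stands a barrier in electronic energy above the complex of the two partners at ωB97M-V/def2-TZVP//B3LYP-D3(BJ)/def2-SVP in the gas phase that comes to 9.6 kcal/mol.

How far have the two forming bonds come there? The two forming bonds have made 16% of their change in bond order at the transition state, on average: by that measure (under 40% early, over 60% late) it is early; where it lies on the way, in per cent of the stretch, is another measure.

Then the bonds to look at are C6-C1 and N4-C8. 99% into the stretch of the path in which the bonds change, the electronic energy at B3LYP-D3(BJ)/def2-SVP in the gas phase stands at 75.3 kcal/mol below the complex of the two partners; C6-C1 is 1.47 Å long (bond order 1.19), N4-C8 is 1.42 Å long (1.18).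

The point at 99% of that stretch is not the path's end: its energy stands 27.6 kcal/mol above the minimum at the product end of the path. The path has a reaction energy of -102.9 kcal/mol in electronic energy between the minima at the two ends of the path at B3LYP-D3(BJ)/def2-SVP in the gas phase.

The path runs in one stage.

Do C6-C1 and N4-C8 change together, or one after the other? Along the path C6-C1 and N4-C8 change together.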